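The drawn reaction shows which groups surround the reacting atoms: `C(=O)(O[C@H]1[C@H](n2c3c(cc(c(Cl)c3)Cl)n[c:2]2[Cl:6])OC[C@@H]1OC(=O)C)C.[O-:1][c:5]1ccccc1>>[c:5]1([O:1][c:2]2nc3c(n2[C@H]2[C@H](OC(=O)C)[C@H](CO2)OC(=O)C)cc(Cl)c(c3)Cl)ccccc1.[Cl-:6]`. C2 carries Cl6 and stands between two nitrogens of a five-membered ring. That ring is fused to a benzene ring bearing two further chlorines. One of the two nitrogens next to C2 holds a second five-membered ring, made of four carbons and one oxygen, with two acetate groups on it; the other nitrogen carries no group at all. The phenoxide brings O1, with the formal negative charge, bonded to C5 of its benzene ring.

As drawn, the step is an attack by an anion on an aromatic carbon that carries a halogen. One bond forms and one breaks: C2-O1 forms, and C2-Cl6 breaks, with Cl6 lost as chloride. The product has a phenoxy group on C2 where the chlorine stood.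

How long are those two bonds at the saddle point, and how do they compare with the same bonds in the drawn molecules on either side? The computed structure has lengths of 1.81 Å for C2-O1 and 1.78 Å for C2-Cl6 at the saddle point. Beside that, the calculation returns C2-Cl6 at 1.70 Å at the reactant end and C2-O1 measuring 1.34 Å at the product end of the path.

How much of each bond is present at the saddle point? For this question, charges and Wiberg bond orders come from GFN2-xTB. The optimised structure carries a bond order of 0.48 for C2-O1 at the saddle point and a bond order of 0.90 for C2-Cl6. C5-O1 is drawn as a single bond on both sides of the reaction, so the drawing alone leaves its bond order open. Here the computed structure shows a bond order of 1.20 for C5-O1.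

Which partner gives electrons? The phenoxide has given up charge at the saddle point, and the substrate has taken up charge at the transition state.

What is the barrier, and where does the step finish? For the energies, values are gas-phase electronic energy, counted from the complex of both partners, save where noted. The energies and structures were produced by OrbMol v2, which is a neural network potential. The calculation puts the step at a 9.4 kcal/mol barrier. The reaction comes out with a -29.4 kcal/mol reaction energy between the minima at either end, where the products stay together as one complex. One initial conformer stands behind the barrier. The potential was fitted to ωB97M-V with def2-TZVPD. The energy of the saddle point was lowered by three tenths of a kcal/mol, a correction fitted to DFT on similar steps.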